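`C[c:2]1[n:1][n:5][cH:9][n:7][n:11]1.Cl[C:6]#[CH:4]>>C[C@@:2]12[N:1]=[N:5][C@@H:9]([N:7]=[N:11]1)[C:6](Cl)=[CH:4]2`

`C[c:2]1[n:1][n:5][cH:9][n:7][n:11]1.[CH:4]#[CH:6]>>C[C@@:2]12[N:1]=[N:5][C@@H:9]([N:7]=[N:11]1)[CH:6]=[CH:4]2`

The two reactions drawn here belong to one class: read from left to right, each is a Diels-Alder reaction of an azine with an alkyne.

The one change between the two structures stands on C6 of the alkyne: the chloro member carries a chlorine atom there, the hydrogen member a hydrogen atom. The alkyne of the chloro member is chloroacetylene, that of the hydrogen member acetylene, and in each of them C4 bears hydrogen. The azine is the same in both reactions: a tetrazine, a six-membered ring of four nitrogen atoms and two carbon atoms. Going round the ring, the atoms are C2, N1, N5, C9, N7 and N11; C2 bears a methyl group and C9 a hydrogen atom. In each reaction two bonds form, C2-C4 and C9-C6, and no bond breaks in the drawing. The triple bond C4-C6 drops to a double bond. C2-N1, C2-N11, N5-C9 and N7-C9 drop to single bonds, while N1-N5 and N11-N7 rise to double bonds. The changed group sits directly on a reacting atom, the carbon that gains the bond to C9. Each product is a bicycle with C2 and C9 as bridgeheads, linked by three two-atom bridges: N1-N5, N11-N7 and C4-C6.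

One set of geometries, from B3LYP-D3(BJ)/def2-SVP, serves both kinds of energy, and the harmonic frequencies come from there too; the level and the medium stay the same throughout: B3LYP-D3(BJ)/def2-SVP, in the gas phase; gaps of 1.0 kcal/mol or less are left uncalled; the zero of both barriers is the separated molecules; zero-point-corrected means that the zero-point energy of the harmonic vibrations is added to the electronic energy.

The barriers in electronic energy are 15.7 kcal/mol for the chloro member and 14.2 kcal/mol for the hydrogen member; between the two lies a gap of 1.5 kcal/mol, the hydrogen member being the lower.

The chloro member comes to a barrier of 16.7 kcal/mol in the zero-point-corrected energy, the hydrogen member to one of 15.6 kcal/mol: the two lie 1.1 kcal/mol apart, and the hydrogen member has the lower barrier.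

The change from electronic energy to the zero-point-corrected energy moves the chloro member's barrier by +1.0 kcal/mol and the hydrogen member's by +1.4 kcal/mol; taken as the hydrogen member's barrier less the chloro member's, the gap is -1.5 kcal/mol in electronic energy and -1.1 kcal/mol in the zero-point-corrected energy, a move of 0.4 kcal/mol.

For the 150 pairs counted in this class, which 119 reactions make up, a gap moves by 0.2 kcal/mol in the median where a barrier moves by 1.2 kcal/mol (sizes alone), and by 0.3 kcal/mol or less in eight pairs of ten; the order that is called in electronic energy, in 74 pairs, stands in the zero-point-corrected energy in 73, is turned round in none and is too close to call in 1; the class's count takes in this pair too.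

For a further pair of this class, what the gap is in electronic energy serves as the estimate in the zero-point-corrected energy, and eight of ten stay within 0.3 kcal/mol of that; a single barrier is another matter: its median move, 1.2 kcal/mol, is at least twice the gap's, 0.2 kcal/mol; these numbers are on the change of the kind of energy alone, not on how true the harmonic treatment is.

Here the gap moves by 0.4 kcal/mol, which is beyond the allowance of 0.3 kcal/mol; the order of the two holds, with the hydrogen member the lower in electronic energy as in the zero-point-corrected energy.

How often such an estimate holds was counted on some computed cases of the class; for further cases it may hold less often.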